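Which bonds have to be made and broken in `Fc1ccc([C:8]#[N+:2][O-:7])cc1.C[C:3]#[C:5]C=O>>C[c:3]1[o:7][n:2][c:8](-c2ccc(F)cc2)[c:5]1C=O`, and what barrier goes with this step?

C8-C5 and O7-C3 are the two bonds that have to be made, and no bond in the drawing breaks apart. As drawn, from left to right, this step is a 1,3-dipolar cycloaddition of a nitrile oxide to an alkyne.

Take the two molecules in turn. The nitrile oxide is a chain of C8, N2 and O7, with a triple bond between C8 and N2, a positive formal charge on N2 and a negative formal charge on O7. C8 carries a benzene ring, and that ring has a fluorine atom para to C8. The alkyne has its triple bond between C3 and C5. C3 carries a methyl group, and C5 carries a formyl group.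

Each new bond joins one end of the nitrile oxide chain to one end of the alkyne. C8, the carbon end of the chain, bonds to C5, the alkyne carbon with the formyl group. O7, the oxygen end, bonds to C3, the alkyne carbon with the methyl group. C8-N2 drops to a double bond, and C5-C3 drops to a double bond. N2-O7 is drawn as a single bond on both sides of the arrow. At the saddle point the reacting atoms form a ring of five atoms.

The product is an isoxazole, a five-membered ring of O7, N2, C8, C5 and C3 with no formal charges. In it, C3 bears O7 and the methyl group, and C5 bears C8 and the formyl group.

Barriers from the separated molecules, in electronic energy, in the gas phase, on geometries optimised at B3LYP-D3(BJ)/def2-SVP. 7.4 kcal/mol at B3LYP-D3(BJ)/def2-SVP, 10.1 kcal/mol at B3LYP-D3(BJ)/def2-TZVP: this step's barrier moves by +2.7 kcal/mol between the two. The class's own record, 107 steps computed alike: a median move of +2.8 kcal/mol, eight of ten from +2.2 kcal/mol to +3.7 kcal/mol: this step lies inside that span. What to allow for on a next step of this class computed alike: 0.9 kcal/mol around the barrier at B3LYP-D3(BJ)/def2-SVP with the class's median added, as in eight of ten or more of these steps. For this step the sum is 10.2 kcal/mol and the barrier at B3LYP-D3(BJ)/def2-TZVP 10.1 kcal/mol: 0.1 kcal/mol apart, within the allowance.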